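`O=[C:6]([N:2]=[N+:9]=[N-:3])[c:4]1ccc(Cl)cc1`

One bond has to be made and two have to be broken: C4-N2 forms, C4-C6 breaks and N2-N9 breaks. The reactant is `O=[C:6]([N:2]=[N+:9]=[N-:3])[c:4]1ccc(Cl)cc1`. Its atom C4 belongs to a six-membered benzene ring, and a chlorine sits on the ring atom opposite C4. C4 is joined to C6, the carbonyl carbon, and C6 holds a double bond to oxygen and a single bond to N2. From N2 runs a chain of three nitrogens, N2, N9 and N3, drawn with double bonds, a formal positive charge on N9 and a formal negative charge on N3. The products are `[N:3]#[N:9]` and `O=[C:6]=[N:2][c:4]1ccc(Cl)cc1`. In the second of these the ring stands on N2, and N2 is joined to C6 by a double bond, while C6 keeps its oxygen. The ring carbon C4 therefore trades its partner C6 for N2, in the same step in which N9 and N3 leave as dinitrogen. The drawn products also show two changes of bond order: C6-N2 rises to a double bond, and N9-N3 rises to a triple bond. The chlorine and the remaining ring atoms stand outside these changes.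

The step drawn here, read from left to right, is a Curtius rearrangement.

Several questions stay open. How high is the barrier on the way from the reactant to the two products? Where on the path does the transition state lie? Do the three bonds that form or break change together or one after the other? And which of the two breaking bonds moves first?

Two conventions apply from here on. The bond orders are of Wiberg's kind, in the IAO basis and the charges are IAO charges. Energies are given in electronic energy at B3LYP-D3(BJ)/def2-SVP in the gas phase, unless something else is named, and a barrier is counted from the minimum at the reactant end of the path.

The location of the saddle point comes next. The transition state comes at 22% of the stretch of the path in which the bonds change, and judged by how far the bond changes have come, the transition state is early. In the calculation, the climb comes out as a 41.1 kcal/mol barrier in electronic energy above the minimum at the reactant end of the path at B3LYP-D3(BJ)/def2-SVP in the gas phase, and beside it stands a 32.0 kcal/mol barrier in electronic energy above the minimum at the reactant end of the path at ωB97M-V/def2-TZVP//B3LYP-D3(BJ)/def2-SVP in the gas phase.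

Three distances deserve a look in the molecule on the far side of the top: the one from C4 to N2, the one from C4 to C6 and the one from N2 to N9. At 25% of the stretch of the path in which the bonds change the electronic energy at B3LYP-D3(BJ)/def2-SVP in the gas phase is 40.8 kcal/mol above the minimum at the reactant end of the path, with C4-N2 at 2.08 Å (bond order 0.22), C4-C6 at 1.56 Å (0.78), N2-N9 at 1.82 Å (0.43).

The question of sequence can now be taken up. On this question, along the path N2-N9 changes before C4-N2, and along the path N2-N9 changes before C4-C6. Where does each bond reach the middle of its change? N2-N9 is half changed at 17% of the stretch of the path in which the bonds change. C4-N2 is half changed at 44% of that stretch, and C4-C6 is half changed at 45% of that stretch.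

The remaining look goes to the same three distances at the far limit of the stretch, with the ring carbon to be checked against both of its partners. At 100% of the stretch of the path in which the bonds change the electronic energy at B3LYP-D3(BJ)/def2-SVP in the gas phase is 28.7 kcal/mol below the minimum at the reactant end of the path, with C4-N2 at 1.43 Å (bond order 0.96), C4-C6 at 2.14 Å (0.05), N2-N9 at 2.72 Å (0.01). The point at 100% of that stretch is not the path's end: its energy stands 17.2 kcal/mol above the minimum at the product end of the path. The whole step has a -45.9 kcal/mol reaction energy in electronic energy between the minima at the two ends of the path at B3LYP-D3(BJ)/def2-SVP in the gas phase. With the geometries unchanged, a better level, ωB97M-V/def2-TZVP, gives this step a reaction energy of -53.8 kcal/mol.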